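What sits at the reacting atoms? In the sulfoxide `CC[S@@:7](=O)C1CCC1`, S7 carries an ethyl group, a cyclobutyl group, whose ring has four carbons, and one oxygen. In the peracid `C[C:9](=[O:8])[O:5][OH:1]`, C9 carries a methyl group, the doubly bonded O8 and the singly bonded O5; O5 is joined to O1, and O1 bears the hydrogen H1.

What is the step as drawn? It is `CC[S@@:7](=O)C1CCC1.C[C:9](=[O:8])[O:5][OH:1]>>CC[S@@:7](=O)(C1CCC1)=[O:1].C[C:9]([OH:8])=[O:5]`.

The step drawn here, read from left to right, is an oxidation of a sulfoxide to a sulfone by a peracid.

The barrier is computed for the neutral sulfoxide and the neutral peracid in the gas phase, so it gives no rate, and this step alone does not show how a sulfoxide compares with its sulfide.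

Which bonds change, and between which atoms? O1 passes from the peracid to sulfur: the S7-O1 bond forms and the O1-O5 bond breaks. H1 changes oxygen: the O1-H1 bond breaks and the H1-O8 bond forms. At C9, O5-C9 rises to a double bond and C9-O8 drops to a single bond.

What is new in the products? The sulfone has O1 doubly bonded to S7 beside the oxygen that S7 already bore, and the carboxylic acid has the former H1 on O8.

Both barriers are electronic energies in the gas phase, counted from the separated molecules, on geometries from B3LYP-D3(BJ)/def2-SVP.

The barrier of this step: 5.7 kcal/mol at B3LYP-D3(BJ)/def2-SVP; 18.0 kcal/mol at ωB97M-V/def2-TZVP; the move, +12.3 kcal/mol.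

Eight of ten of the 44 steps of its class computed alike show a move between +11.0 kcal/mol and +13.0 kcal/mol, with a median of +11.9 kcal/mol: this step lies inside that span.

What carries over to a next step computed alike is the barrier at B3LYP-D3(BJ)/def2-SVP plus the class's median, with an allowance of 1.1 kcal/mol, as an estimate of the barrier at ωB97M-V/def2-TZVP: the sum lay that near in eight of ten or more of the steps counted.

With nothing added this step's barriers at B3LYP-D3(BJ)/def2-SVP and at ωB97M-V/def2-TZVP lie 12.3 kcal/mol apart; once the median is added the distance is 0.4 kcal/mol (the sum: 17.6 kcal/mol): within the allowance.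

The 44 steps counted include this step.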